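The nitrile oxide `Cl[C:9]#[N+:5][O-:4]` carries a chlorine on C9, and C9 is bonded to N5, which in turn is bonded to O4. Its partner is a six-membered ring with two carbonyl groups and two ring double bonds, written here as `O=C1C=C(Br)C(=O)[CH:7]=[CH:10]1`. In that drawing the labelled double bond joins C7 and C10: each of these carbons bears a hydrogen and sits next to a carbonyl group. The other double bond carries the bromine. Drawn with its own labels, as `O=C1C=CC(=O)[CH:1]=[C:6]1Br`, it joins C1, which bears a hydrogen, to C6, which bears the bromine. Each of these two carbons also sits next to a carbonyl group.

Which bonds can form? Either ring double bond can take up the chain C9, N5, O4, and each can do so in two orientations. That makes four paths. Path 1 forms C9-C10 and O4-C7 and ends at `O=C1C=C(Br)C(=O)[C@@H:7]2[O:4][N:5]=[C:9](Cl)[C@H:10]12`. Path 2 forms C9-C7 and O4-C10 and ends at `O=C1C(Br)=CC(=O)[C@@H:10]2[O:4][N:5]=[C:9](Cl)[C@H:7]12`. Path 3 forms C9-C6 and O4-C1 and ends at `O=C1C=CC(=O)[C@:6]2(Br)[C:9](Cl)=[N:5][O:4][C@H:1]12`. Path 4 forms C9-C1 and O4-C6 and ends at `O=C1C=CC(=O)[C@@]2(Br)ON=C(Cl)[C@@H]12`. On every path two bonds form, the attacked ring double bond drops to a single bond, the C9-N5 triple bond drops to a double bond, and the reacting atoms make a ring of five atoms at the transition state.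

Two questions are open. Does the choice of double bond matter for the barrier? And on one double bond, does it matter which carbon receives C9?

Each path has to be followed to its saddle point. The charges are IAO charges and the bond orders are of Wiberg's kind, in the IAO basis, at B3LYP-D3(BJ)/def2-SVP.

Path 1 joins C9 to C10 and O4 to C7. How far have its new bonds come? C9-C10 has made 27% of its change in bond order at the transition state of path 1, and O4-C7 has made 21% of its change in bond order. Its ring carbons show C10 with a charge of -0.18 e and C7 with a charge of -0.14 e.

Path 2 uses the same double bond in the opposite orientation. C9-C7 has made 27% of its change in bond order at the transition state of path 2, and O4-C10 has made 22% of its change in bond order. Here the ring carbons show C7 with a charge of -0.19 e and C10 with a charge of -0.13 e.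

Path 3 moves to the double bond with the bromine, and C9 meets C6, the carbon that bears it. C9-C6 has made 28% of its change in bond order at the transition state of path 3, and O4-C1 has made 25% of its change in bond order. The ring carbons of this path show C6 with a charge of -0.12 e and C1 with a charge of -0.13 e.

Path 4 turns the chain round on that double bond, and O4 meets C6. C9-C1 has made 30% of its change in bond order at the transition state of path 4, and O4-C6 has made 17% of its change in bond order. Its ring carbons show C1 with a charge of -0.19 e and C6 with a charge of -0.08 e.

Where on the way from the starting molecules do these saddle points stand? The transition state is early in all four paths.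

How high is each barrier? What follows is electronic energy at ωB97M-V/def2-TZVP on geometries from B3LYP-D3(BJ)/def2-SVP in the gas phase wherever nothing else is named, with each barrier counted from the separated molecules. In rising order of the barrier in electronic energy above the separated molecules at ωB97M-V/def2-TZVP//B3LYP-D3(BJ)/def2-SVP in the gas phase: path 2, 5.9 kcal/mol, and path 1, 6.0 kcal/mol, and path 4, 6.7 kcal/mol, about the same; path 3, 8.2 kcal/mol.

Paths 1 and 2 share one double bond and differ in orientation alone. For this pair, the barrier in electronic energy above the separated molecules at ωB97M-V/def2-TZVP//B3LYP-D3(BJ)/def2-SVP in the gas phase of path 1 and that of path 2 lie 0.1 kcal/mol apart, which counts as about the same. Path 2 and path 1 lie too close to name a winner.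

The double bond with the bromine comes next, set beside path 2. For its C6-to-oxygen orientation, the barrier in electronic energy above the separated molecules at ωB97M-V/def2-TZVP//B3LYP-D3(BJ)/def2-SVP in the gas phase of path 4 and that of path 2 lie 0.8 kcal/mol apart, which counts as about the same. For its other orientation, the barrier in electronic energy above the separated molecules at ωB97M-V/def2-TZVP//B3LYP-D3(BJ)/def2-SVP in the gas phase of path 3 lies 2.3 kcal/mol above that of path 2. Across the four paths the calculation has a range of 2.3 kcal/mol between the lowest and the highest value of the barrier in electronic energy above the separated molecules at ωB97M-V/def2-TZVP//B3LYP-D3(BJ)/def2-SVP in the gas phase in the series.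

How do the four products compare with the separated molecules? In rising order of the reaction energy in electronic energy between the separate, relaxed molecules of the two sides at ωB97M-V/def2-TZVP//B3LYP-D3(BJ)/def2-SVP in the gas phase: path 4, -51.4 kcal/mol; path 1, -50.3 kcal/mol, and path 2, -50.0 kcal/mol, about the same; path 3, -47.3 kcal/mol.

And how do the barriers read on the method that supplied the geometries? Path 1 comes to a 1.0 kcal/mol barrier in electronic energy above the separated molecules at B3LYP-D3(BJ)/def2-SVP in the gas phase on path 1. Beside it stands a 1.0 kcal/mol barrier in electronic energy above the separated molecules at B3LYP-D3(BJ)/def2-SVP in the gas phase on path 2. Then comes a 1.5 kcal/mol barrier in electronic energy above the separated molecules at B3LYP-D3(BJ)/def2-SVP in the gas phase on path 4. The remaining path has a 3.4 kcal/mol barrier in electronic energy above the separated molecules at B3LYP-D3(BJ)/def2-SVP in the gas phase on path 3.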